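The diene `COC/[CH:5]=[CH:3]/[CH:7]=[CH2:9]` carries a methoxymethyl group on C5, one end of its four-carbon chain, and the other end, C9, is a methylene end. In the aldehyde `c1coc(C[CH:4]=[O:2])n1`, the carbonyl carbon C4 is joined to a methylene group. That methylene leads to an oxazole ring, at the ring carbon between oxygen and nitrogen.

Which atoms join? The reaction as drawn is `COC/[CH:5]=[CH:3]/[CH:7]=[CH2:9].c1coc(C[CH:4]=[O:2])n1>>COC[C@H:5]1[CH:3]=[CH:7][CH2:9][O:2][C@H:4]1Cc1ncco1`.

The step drawn here, read from left to right, is a hetero-Diels-Alder reaction of a diene with a heterodienophile.

C5-C4 forms and C9-O2 forms. They close a six-membered ring in which the methoxymethyl group and the oxazolylmethyl group stand on neighbouring carbons. C4-O2, C5-C3 and C7-C9 drop to single bonds, and C3-C7 rises to a double bond.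

The saddle point and the minima on both sides were optimised at B3LYP-D3(BJ)/def2-SVP. At the saddle point the reacting atoms form a ring of six atoms, in an endo arrangement. How high is the barrier, what is the reaction energy, and how far do these numbers differ from level to level?

Unless the sentence names something else, read every energy as electronic energy at B3LYP-D3(BJ)/def2-SVP in the gas phase and every barrier as measured from the separated molecules. The calculation gives a 14.9 kcal/mol barrier at B3LYP-D3(BJ)/def2-SVP in the gas phase, in electronic energy, above the separated molecules. For the step as a whole it has a -29.9 kcal/mol reaction energy at B3LYP-D3(BJ)/def2-SVP in the gas phase, in electronic energy, between the separate, relaxed molecules of the two sides.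

What part does the dispersion term play in that barrier? At B3LYP-D3(BJ)/def2-SVP, in electronic energy, the D3(BJ) dispersion term lowers the barrier, counted from the separated molecules, by 12.5 kcal/mol.

Every other level here is a single point on the optimised structures. What does B3LYP/def2-SVP give? Its single point yields a 27.4 kcal/mol barrier at B3LYP/def2-SVP//B3LYP-D3(BJ)/def2-SVP in the gas phase, in electronic energy, above the separated molecules. For the two sides it yields a -19.0 kcal/mol reaction energy at B3LYP/def2-SVP//B3LYP-D3(BJ)/def2-SVP in the gas phase, in electronic energy, between the separate, relaxed molecules of the two sides.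

And with another basis set, at B3LYP/6-31G(d)? This single point has a 26.6 kcal/mol barrier at B3LYP/6-31G(d)//B3LYP-D3(BJ)/def2-SVP in the gas phase, in electronic energy, above the separated molecules, and beside it stands a -19.2 kcal/mol reaction energy at B3LYP/6-31G(d)//B3LYP-D3(BJ)/def2-SVP in the gas phase, in electronic energy, between the separate, relaxed molecules of the two sides. From B3LYP-D3(BJ)/def2-SVP to B3LYP/6-31G(d)//B3LYP-D3(BJ)/def2-SVP the barrier, counted from the separated molecules, rises by 11.7 kcal/mol; both barriers are in electronic energy in the gas phase.

What of a different functional on def2-SVP, PBE0-D3(BJ)/def2-SVP? Here the saddle point comes out with a 13.1 kcal/mol barrier at PBE0-D3(BJ)/def2-SVP//B3LYP-D3(BJ)/def2-SVP in the gas phase, in electronic energy, above the separated molecules, and the two sides with a -38.0 kcal/mol reaction energy at PBE0-D3(BJ)/def2-SVP//B3LYP-D3(BJ)/def2-SVP in the gas phase, in electronic energy, between the separate, relaxed molecules of the two sides. From B3LYP-D3(BJ)/def2-SVP to PBE0-D3(BJ)/def2-SVP//B3LYP-D3(BJ)/def2-SVP the barrier, counted from the separated molecules, falls by 1.8 kcal/mol; both barriers are in electronic energy in the gas phase.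

Two levels remain, and they share one basis set. What does M06-2X/6-311+G(d,p) give? Its single point yields an 18.8 kcal/mol barrier at M06-2X/6-311+G(d,p)//B3LYP-D3(BJ)/def2-SVP in the gas phase, in electronic energy, above the separated molecules, alongside a -32.6 kcal/mol reaction energy at M06-2X/6-311+G(d,p)//B3LYP-D3(BJ)/def2-SVP in the gas phase, in electronic energy, between the separate, relaxed molecules of the two sides. From B3LYP-D3(BJ)/def2-SVP to M06-2X/6-311+G(d,p)//B3LYP-D3(BJ)/def2-SVP the barrier, counted from the separated molecules, rises by 3.9 kcal/mol; both barriers are in electronic energy in the gas phase.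

The remaining question concerns ωB97X-D/6-311+G(d,p). There the saddle point has a 20.7 kcal/mol barrier at ωB97X-D/6-311+G(d,p)//B3LYP-D3(BJ)/def2-SVP in the gas phase, in electronic energy, above the separated molecules, and the step has a -30.3 kcal/mol reaction energy at ωB97X-D/6-311+G(d,p)//B3LYP-D3(BJ)/def2-SVP in the gas phase, in electronic energy, between the separate, relaxed molecules of the two sides. From B3LYP-D3(BJ)/def2-SVP to ωB97X-D/6-311+G(d,p)//B3LYP-D3(BJ)/def2-SVP the barrier, counted from the separated molecules, rises by 5.8 kcal/mol; both barriers are in electronic energy in the gas phase.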